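The step is drawn as `Clc1ccc(cc1)[C@@H](C(N(c1snn[c:1]1)C[CH:2]=[CH2:5])=O)C(C)C>>O=C([C@H](c1ccc(cc1)Cl)C(C)C)N1c2snn[c:1]2[CH2:5][CH:2]C1`. In the reactant, C1 is the carbon that bears the unpaired electron, in a five-membered ring holding one sulfur and two nitrogen atoms. Its neighbours in that ring are a ring nitrogen and the ring carbon that carries the amide nitrogen. The amide nitrogen also bears a methylene group, which links it to C2, and C2 is doubly bonded to the terminal carbon C5. The acyl side of the amide carries a stereogenic carbon with an isopropyl group and a chlorophenyl group; neither of these stands on a reacting atom.

The drawing shows a six-membered ring closure by an aryl radical onto an allyl group.

One bond forms, C1-C5, and C5-C2 becomes single. The new ring holds the amide nitrogen, the methylene carbon, C2, C5, C1 and the ring carbon bearing the amide nitrogen. In the product, the unpaired electron is drawn on C2.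

The drawings leave the geometry of the transition state open. How far apart are C1 and C5 there, and what has happened to the length of C5-C2? The optimised transition state has a C5-C1 separation of 2.32 Å at the transition state, against a C5-C1 distance of 1.49 Å at the product end of the path. The bond between the two alkene carbons shows C5-C2 of length 1.32 Å in the path's first minimum, a C5-C2 distance of 1.35 Å at the transition state and a C5-C2 distance of 1.49 Å at the path's product end.

What is the barrier, and where does the step end? On the energies, the measure is gas-phase electronic energy, from the minimum on the reactant side. The source of geometries and energies is the neural network potential OrbMol v2. For this ring closure the calculation yields a barrier that comes to 4.1 kcal/mol. The step as a whole comes out with a reaction energy of -44.4 kcal/mol from one end of the path to the other. A single starting conformer underlies the barrier. The potential mimics ωB97M-V in def2-TZVPD.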